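For the step `C[Si](C)(C)[C:7]1=[CH:2][CH:4]=[CH:1][CH2:8][CH2:5]1.Cl[C:9]#[CH:11]>>C[Si](C)(C)[c:7]1[cH:2][cH:4][cH:1][cH:8][cH:5]1.Cl[CH:9]=[CH2:11]`, how high is the barrier at each level of theory on hand, and how far apart do these levels put it?

Two bonds have to form, H8-C11 and H5-C9, and two have to break, H8-C8 and C5-H5. H8 leaves C8 for C11, the terminal carbon of the triple bond, and H5 leaves C5 for C9, the carbon that bears the chlorine. C8 and C5 are the two neighbouring methylene carbons of the six-membered ring, and the trimethylsilyl group stands on C7, the ring neighbour of C5. The step drawn here, read from left to right, is a transfer of two hydrogens from a cyclohexadiene to an alkyne, drawn as one step. The ring of `C[Si](C)(C)C1=CC=CCC1` ends as the benzene ring of `C[Si](C)(C)c1ccccc1`, and C11-C9, triple in `C#CCl`, is double in `C=CCl`.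

The saddle point and the minima on both sides were optimised at B3LYP-D3(BJ)/def2-SVP in the gas phase, and every other level is a single point on those geometries. How high does the saddle point stand at the level of the geometry? What does each single point give for the same step, and how far does that value lie from the first one?

For what comes next, unless the sentence names something else, read every energy as electronic energy at B3LYP-D3(BJ)/def2-SVP in the gas phase and every barrier as measured from the separated molecules. The calculation finds a barrier of 20.3 kcal/mol above the separated molecules, in electronic energy at B3LYP-D3(BJ)/def2-SVP in the gas phase. Alongside it stands a -60.1 kcal/mol reaction energy between the separate, relaxed molecules of the two sides, in electronic energy at B3LYP-D3(BJ)/def2-SVP in the gas phase.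

The functional of the geometry's level comes first, with the dispersion term left out and the basis set kept. This single point gives a barrier of 27.4 kcal/mol above the separated molecules, in electronic energy at B3LYP/def2-SVP//B3LYP-D3(BJ)/def2-SVP in the gas phase. The step then carries a -60.3 kcal/mol reaction energy between the separate, relaxed molecules of the two sides, in electronic energy at B3LYP/def2-SVP//B3LYP-D3(BJ)/def2-SVP in the gas phase. At B3LYP-D3(BJ)/def2-SVP, in electronic energy, the D3(BJ) dispersion term lowers the barrier, counted from the separated molecules, by 7.1 kcal/mol.

Now the basis set changes, and the functional stays, again with the dispersion term left out. Here the saddle point stands at a barrier of 30.0 kcal/mol above the separated molecules, in electronic energy at B3LYP/6-31G(d)//B3LYP-D3(BJ)/def2-SVP in the gas phase. The two sides of the step show a -62.4 kcal/mol reaction energy between the separate, relaxed molecules of the two sides, in electronic energy at B3LYP/6-31G(d)//B3LYP-D3(BJ)/def2-SVP in the gas phase. With B3LYP-D3(BJ)/def2-SVP as the reference, B3LYP/6-31G(d)//B3LYP-D3(BJ)/def2-SVP gives a barrier, counted from the separated molecules, that is 9.7 kcal/mol higher, in electronic energy in the gas phase.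

The second functional starts from the basis set of the geometry's level. Its single point yields a barrier of 26.7 kcal/mol above the separated molecules, in electronic energy at ωB97X-D/def2-SVP//B3LYP-D3(BJ)/def2-SVP in the gas phase. With it comes a -58.5 kcal/mol reaction energy between the separate, relaxed molecules of the two sides, in electronic energy at ωB97X-D/def2-SVP//B3LYP-D3(BJ)/def2-SVP in the gas phase. With B3LYP-D3(BJ)/def2-SVP as the reference, ωB97X-D/def2-SVP//B3LYP-D3(BJ)/def2-SVP gives a barrier, counted from the separated molecules, that is 6.4 kcal/mol higher, in electronic energy in the gas phase.

The same functional is then paired with the triple-zeta basis set. That single point gives a barrier of 31.0 kcal/mol above the separated molecules, in electronic energy at ωB97X-D/def2-TZVP//B3LYP-D3(BJ)/def2-SVP in the gas phase. The step here carries a -57.2 kcal/mol reaction energy between the separate, relaxed molecules of the two sides, in electronic energy at ωB97X-D/def2-TZVP//B3LYP-D3(BJ)/def2-SVP in the gas phase. With B3LYP-D3(BJ)/def2-SVP as the reference, ωB97X-D/def2-TZVP//B3LYP-D3(BJ)/def2-SVP gives a barrier, counted from the separated molecules, that is 10.7 kcal/mol higher, in electronic energy in the gas phase.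

The third functional uses that triple-zeta basis set as well. The saddle point now stands at a barrier of 33.1 kcal/mol above the separated molecules, in electronic energy at M06-2X/def2-TZVP//B3LYP-D3(BJ)/def2-SVP in the gas phase. Beside it stands a -55.2 kcal/mol reaction energy between the separate, relaxed molecules of the two sides, in electronic energy at M06-2X/def2-TZVP//B3LYP-D3(BJ)/def2-SVP in the gas phase. With B3LYP-D3(BJ)/def2-SVP as the reference, M06-2X/def2-TZVP//B3LYP-D3(BJ)/def2-SVP gives a barrier, counted from the separated molecules, that is 12.8 kcal/mol higher, in electronic energy in the gas phase.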